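`O=[N+]([O-])c1cccc([C:3]([C:6]2=[C:2]([CH3:1])CCC2)=[O:7])c1>>O=[N+]([O-])c1cccc(/[C:3](=[C:6]2\CCC[C:2]2=[CH2:1])[OH:7])c1`

`C1C[C:2]([CH3:1])=[C:6]([C:3](C2CC2)=[O:7])C1>>C1C[C:2](=[CH2:1])/[C:6](=[C:3](/C2CC2)[OH:7])C1`

The two reactions drawn here belong to one class: read from left to right, each is a [1,5] sigmatropic shift of hydrogen from a methyl group, cis to the carbonyl group, to the oxygen of an enone or enal, giving a dienol.

What stays the same in both: the core. Each reactant is a five-membered carbon ring with one double bond in it, and each of the two alkene carbons carries a substituent. On C2 sits the methyl carbon C1, which holds the migrating hydrogen H1. On C6 sits the carbonyl carbon C3, double-bonded to O7. Reading along the chain gives C1, C2, C6, C3, O7, with H1 on the C1 end. H1 moves from one end of that chain to the other: H1-C1 breaks and H1-O7 forms. The drawn double bonds shift in the same step: C1-C2 rises to a double bond, C2-C6 drops to a single bond, C6-C3 rises to a double bond, C3-O7 drops to a single bond.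

The one thing that differs is the group on the carbonyl carbon. The 3-nitrophenyl member has a benzene ring there, with a nitro group meta to the point of attachment. The cyclopropyl member has a three-membered carbon ring there. In each member the group is bonded directly to C3, a reacting atom, through one of its ring carbons; that bond stays in place, and no atom of the group is a labelled reacting atom.

Both products are dienols: C1 is now a methylene end on C2, and C3 stands outside the ring, double-bonded to C6, carrying O7 with the former H1 on it and the group.

The level B3LYP-D3(BJ)/def2-SVP and the gas phase apply to every barrier here; at 1.0 kcal/mol or less a gap counts as too close to call; each structure is optimised at B3LYP-D3(BJ)/def2-SVP, and the harmonic frequencies are computed on it at the same level; a barrier means, for both members, the height above the reactant at its lowest located minimum; 298.15 K and 1 atm, ideal gas, are the conditions of the free energies.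

The 3-nitrophenyl member's barrier stands at 28.3 kcal/mol and the cyclopropyl member's at 29.6 kcal/mol in electronic energy, a gap of 1.3 kcal/mol with the 3-nitrophenyl member as the lower.

In free energy, the 3-nitrophenyl member has a barrier of 26.3 kcal/mol and the cyclopropyl member one of 28.2 kcal/mol, a gap of 1.9 kcal/mol with the 3-nitrophenyl member as the lower.

The change from electronic energy to free energy moves the 3-nitrophenyl member's barrier by -2.0 kcal/mol and the cyclopropyl member's by -1.4 kcal/mol; the gap, the cyclopropyl member's barrier less the 3-nitrophenyl member's, goes from +1.3 kcal/mol to +1.9 kcal/mol: a move of 0.6 kcal/mol.

With 199 pairs of 138 reactions of this class counted, a single barrier moves by a median of 1.6 kcal/mol, the gap of a pair by a median of 0.2 kcal/mol, signs left aside; eight of ten gaps stay within 0.4 kcal/mol; taken over the 77 pairs whose gap is called in electronic energy: the same order in free energy in 66, the other order in none, too close to call in 11; the class's count takes in this pair too.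

When a further pair of the class is taken up, the gap in electronic energy carries over to free energy as it is, within 0.4 kcal/mol in eight cases of ten; the barriers themselves move at least twice as far: 1.6 kcal/mol in the median against 0.2 kcal/mol; these numbers leave aside how near the harmonic treatment comes to the truth.

For this pair the gap's move is 0.6 kcal/mol: beyond the 0.4 kcal/mol that covers eight cases of ten; the order of the two holds, with the 3-nitrophenyl member the lower in electronic energy as in free energy.

How often such an estimate holds was counted on some computed cases of the class; for further cases it may hold less often.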